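The step as drawn is `C[S@:3](=O)[O:5][CH2:1][C:4]#[C:2]c1ccc(Br)cc1>>C[S@:3](=O)(=[O:5])[C:2](c1ccc(Br)cc1)=[C:4]=[CH2:1]`. On the left, S3 carries a methyl group and a second oxygen that takes no part in the labelled changes. Its third neighbour, O5, links it to the methylene carbon C1. C1 sits next to the alkyne carbon C4, and the other alkyne carbon, C2, carries the ring with bromine at its para position.

The step drawn here, read from left to right, is a [2,3] rearrangement of a propargyl sulfinate to an allenyl sulfone.

Which bonds have to change? Two bonds are at stake in the drawing: C2-S3 forms and C1-O5 breaks. Around them, C4-C1 rises to a double bond and O5-S3 rises to a double bond, while C2-C4, a triple bond on the left, stands as a double bond on the right. At the transition state, the reacting atoms form a ring of five atoms.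

How long are the two key bonds at that point? The optimised saddle point has lengths of 1.96 Å for C2-S3 and 1.61 Å for C1-O5 at the transition state. For scale, the carbon-oxygen bond starts from a C1-O5 distance of 1.43 Å at the reactant end of the path, and the new sulfur-carbon bond ends with a C2-S3 distance of 1.83 Å at the product end of the path.

How far has each bond come in electronic terms? By bond order is meant the Wiberg bond order in the IAO basis, by charge the IAO charge, at B3LYP-D3(BJ)/def2-SVP. C2-S3 has covered 83% of the way to its product bond order at the transition state, while C1-O5 has covered 27% of the way to its product bond order. As for the sequence, along the path C2-S3 changes before C1-O5.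

And the carbon chain between them? The saddle point has C4-C1 with a bond order of 1.23 at the transition state and C2-C4 with a bond order of 1.97.

What happens to the charge at the two ends of the new bond? S3 has a charge of 1.24 e on S3 at the reactant end of the path and then a charge of 1.66 e on S3 at the transition state. C2 has a charge of -0.04 e on C2 at the reactant end of the path and then a charge of -0.19 e on C2 at the transition state.

Where between reactant and product does this structure lie? The two forming and breaking bonds have made 55% of their change in bond order on average, and the transition state is central. Is anything met on the way to the product? The path has a single stage.

How high is the climb? The setting, unless another is named: free energy (harmonic, 1 atm), ωB97M-V/def2-TZVP//B3LYP-D3(BJ)/def2-SVP, the gas phase; a barrier is measured from the minimum at the reactant end of the path. The calculation gives a 30.9 kcal/mol barrier at ωB97M-V/def2-TZVP//B3LYP-D3(BJ)/def2-SVP in the gas phase, in free energy (harmonic, 1 atm), above the minimum at the reactant end of the path.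

Where does the step end? The path closes with a -8.4 kcal/mol reaction energy at ωB97M-V/def2-TZVP//B3LYP-D3(BJ)/def2-SVP in the gas phase, in free energy (harmonic, 1 atm), between the minima at the two ends of the path.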